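Which groups sit at the reacting atoms? The reaction as drawn is `[CH3:4][OH:5].CC(C)(c1ccccn1)[CH:9]=[O:2]>>[CH2:4]=[O:5].CC(C)(c1ccccn1)[CH2:9][OH:2]`. On the left, `[CH3:4][OH:5]` is methanol: C4 carries three hydrogens, H4 among them, and is joined to O5, which carries H5. Its partner `CC(C)([CH:9]=[O:2])c1ccccn1` is an aldehyde: C9 carries one hydrogen and is double-bonded to O2. The third neighbour of C9 is a quaternary carbon, which bears two methyl groups and a pyridine ring, attached at the ring carbon next to the ring nitrogen.

The step drawn here, read from left to right, is an uncatalysed transfer of two hydrogens from an alcohol to a carbonyl group.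

Which hydrogen goes where? The two hydrogens in play sit on different atoms of methanol. H4 stands on carbon and passes to carbon: H4-C4 breaks and H4-C9 forms. H5 stands on oxygen and passes to oxygen: O5-H5 breaks and H5-O2 forms. Each hydrogen therefore keeps the same kind of atom as its neighbour.

What becomes of the two carbon-oxygen bonds? They stay in place, and each changes its order. C4-O5 rises to a double bond, and C9-O2 drops to a single bond.

Which parts of the aldehyde have no share in these changes? The quaternary carbon, its two methyl groups and the pyridine ring keep all their bonds, and so does the ring nitrogen.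

What comes out? Methanol has become formaldehyde, `[CH2:4]=[O:5]`, with two hydrogens left on C4. The aldehyde has become the primary alcohol `CC(C)([CH2:9][OH:2])c1ccccn1`, in which C9 bears two hydrogens and a hydroxyl group.

Gas phase, electronic energies, barriers from the separated molecules; the geometries come from B3LYP-D3(BJ)/def2-SVP.

This step's barrier reads 19.7 kcal/mol at B3LYP-D3(BJ)/def2-SVP and 25.5 kcal/mol at B3LYP-D3(BJ)/def2-TZVP, a move by +5.8 kcal/mol.

The class's own record, 92 steps computed alike: a median move of +5.5 kcal/mol, eight of ten from +4.6 kcal/mol to +6.2 kcal/mol: this step lies inside that span.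

For a next step of this class computed alike: add the class's median to the barrier at B3LYP-D3(BJ)/def2-SVP and allow for 0.9 kcal/mol: in eight of ten or more of these steps the sum lay that near the barrier at B3LYP-D3(BJ)/def2-TZVP.

On this step itself 19.7 kcal/mol with the median added gives 25.2 kcal/mol, 0.3 kcal/mol from the 25.5 kcal/mol at B3LYP-D3(BJ)/def2-TZVP: within that allowance; taken as it is, the barrier at B3LYP-D3(BJ)/def2-SVP misses that at B3LYP-D3(BJ)/def2-TZVP by 5.8 kcal/mol; this step is itself among the 92 steps counted.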